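A forecaster faced with this step could see the structures, the bonds that change, the level and the medium, and it could see no number from the calculation. The reaction is `CCOC(=O)[CH2:3][C:2](=O)[N:7]=[N+:8]=[N-:5]>>CCOC(=O)[CH2:3][N:7]=[C:2]=O.[N:8]#[N:5]`. In the reactant `CCOC(=O)[CH2:3][C:2](=O)[N:7]=[N+:8]=[N-:5]`, C2 is a carbonyl carbon bonded to C3 and to N7, and N7 begins the azide chain of N7, N8 and N5. C3 is a methylene carbon that also carries the ester group. In the product `CCOC(=O)[CH2:3][N:7]=[C:2]=O`, C3 sits on N7, and N7 stays bonded to C2, which keeps its oxygen. N8 and N5 leave as dinitrogen, `[N:8]#[N:5]`. One bond forms, C3-N7, and two break, C3-C2 and N7-N8, while C2-N7 rises to a double bond and N8-N5 to a triple bond. The drawings leave open how high the barrier stands and what the transition state looks like.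

The forecaster pictured a single concerted motion with loss of dinitrogen from N7 and migration of C3 from C2 to N7. It reasoned that a reasonably strong N7-N8 bond and the C3-C2 bond would both need loosening on the way to the transition state. The forecaster reasoned that the ester group should draw electron density away from C3. It expected C3 to migrate less readily than a plain alkyl group, and it expected the barrier to be raised by this. For the geometry, the forecaster expected N7-N8 to be stretched yet unbroken at the transition state, and it expected the forming C3-N7 bond to be still long. It judged that bond making and bond breaking would both be partly developed, and that neither would dominate. The forecaster concluded that the transition state should be central.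

The energies come next. Unless something else is named, an energy here is an electronic energy at ωB97M-V/def2-TZVP on geometries from B3LYP-D3(BJ)/def2-SVP in the gas phase, and a barrier is counted from the reactant at its lowest located minimum. For the climb from `CCOC(=O)CC(=O)N=[N+]=[N-]`, the calculation gives a 28.2 kcal/mol barrier in electronic energy above the reactant at its lowest located minimum at ωB97M-V/def2-TZVP//B3LYP-D3(BJ)/def2-SVP in the gas phase. The blind forecast of 29.0 kcal/mol for the barrier in electronic energy above the reactant at its lowest located minimum at ωB97M-V/def2-TZVP//B3LYP-D3(BJ)/def2-SVP in the gas phase lies 0.8 kcal/mol over the calculated value and counts as a hit. For the overall change to the two products, the computed result is a -54.2 kcal/mol reaction energy in electronic energy between the separate, relaxed molecules of the two sides at ωB97M-V/def2-TZVP//B3LYP-D3(BJ)/def2-SVP in the gas phase.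

The optimised saddle point has a single imaginary frequency of 515i cm-1. Within that motion, N7-N8 makes up 72% of the stretching of the three forming and breaking bonds in the imaginary mode; beside it, C3-N7 makes up 23% of the stretching of the three forming and breaking bonds in the imaginary mode, and C3-C2 makes up 5% of the stretching of the three forming and breaking bonds in the imaginary mode. Now the geometry of the saddle point itself, bond by bond. The new bond appears with C3-N7 measuring 2.16 Å at the transition state. The forecast of 2.05 Å for C3-N7 is 0.11 Å shorter than the calculated value and counts as a hit. The path ends with C3-N7 measuring 1.43 Å at the product end of the path. The bond to the departing dinitrogen starts with N7-N8 measuring 1.24 Å at the reactant end of the path, and the saddle point has N7-N8 measuring 1.84 Å at the transition state. The forecast of 1.62 Å for N7-N8 is 0.22 Å shorter than the calculated value. The bond that C3 leaves behind shows C3-C2 measuring 1.51 Å at the reactant end of the path and then C3-C2 measuring 1.61 Å at the transition state.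

Lengths are one measure of the motion, and bond orders are another. Bond orders are Wiberg bond orders in the IAO basis and charges are IAO charges, at B3LYP-D3(BJ)/def2-SVP. The saddle point carries a C3-N7 bond order of 0.18 at the transition state, a C3-C2 bond order of 0.75 and an N7-N8 bond order of 0.44. Beside these stand a C2-N7 bond order of 1.45 and an N8-N5 bond order of 2.89. Of the two breaking bonds, the bond order of C3-C2 at the transition state, 0.75, is larger than that of N7-N8, 0.44. The charges around the departing link can be read in pairs. At N8 the path has a charge of 0.36 e on N8 at the reactant end of the path and then a charge of 0.13 e on N8 at the transition state. At N7 it has a charge of -0.32 e on N7 at the reactant end of the path and then a charge of -0.23 e on N7 at the transition state.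

Next comes the progress of each bond. C3-N7 has covered 17% of the way to its product bond order, C3-C2 has covered 23% of the way to its product bond order, and N7-N8 has covered 69% of the way to its product bond order. Bond breaking, chiefly of N7-N8, thus runs ahead of bond making, against the forecaster's guess that neither would dominate. On average the three forming and breaking bonds stand at 36% of their change in bond order, with a synchronicity of 0.54 at the transition state. N7-N8 is further along than C3-N7 at the transition state, and at the transition state, N7-N8 is further along than C3-C2. Along the path the bonds change in one stage, and along the path C3-N7 lags behind N7-N8. On the look of the saddle point as a whole, the blind forecast that the transition state would be central does not hold: this is an early transition state.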